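The drawing comes first: `O=C(c1c(OC[CH:9]=[CH2:8])ccc(c1)C)c1cccnc1.C1CCC(CC1)[C:7]#[N+:6][O-:2]>>n1cc(C(c2cc(ccc2OC[C@@H:9]2[CH2:8][C:7](=[N:6][O:2]2)C2CCCCC2)C)=O)ccc1`. On the left stands the substrate, `c1(C(=O)c2cccnc2)cc(C)ccc1OC[CH:9]=[CH2:8]`. It is an aryl ether whose oxygen carries an allyl chain, with the double bond C8-C9 at its terminus and C8 as the methylene carbon. The same benzene ring bears a methyl group and a ketone that joins it to a pyridine ring. Its partner is the cyclohexyl nitrile oxide, `C1(CCCCC1)[C:7]#[N+:6][O-:2]`, in which C7 carries the cyclohexyl group and is triply bonded to N6, and N6 carries O2. In the product, C8 is bonded to C7 and C9 is bonded to O2. C8-C7 forms, C9-O2 forms, C8-C9 becomes single, and C7-N6 becomes double. The product holds a new five-membered ring. The reaction is a cycloaddition of a nitrile oxide to a terminal alkene.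

What has to be known next is how high the barrier is and how long the two new bonds are at the transition state. The forecaster saw the structures, the bonds that change, the method and the questions, but no number. The forecaster reasoned that the alkene was unactivated. It thought that the allylic aryloxy group should have little direct effect on the barrier. It judged that the barrier should lie near that of simple nitrile oxides with terminal alkenes. It reasoned that dispersion contact between the aryl ketone portion and the cyclohexyl group should pull the value down a little. Nitrile oxides were expected to be high-energy dipoles, and the forecaster inferred an early transition state with both new bonds long. The forecaster expected C8-C7 to be the shorter new bond because it pictured carbon-carbon formation at the unhindered terminus as the main driving interaction. It expected C9-O2 to be the longer one because that bond would involve the more substituted carbon.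

Before any of this can be tested, the numbers need a stated origin. The structures and energies were taken from OrbMol v2 (a neural network potential). The potential mimics ωB97M-V/def2-TZVPD. Geometries and energies both carry a correction from a small network trained on similar steps at the potential's target DFT level. Numbers mean gas-phase electronic energy, counted from the separated molecules.

How high, then, is the barrier? The computation yields a 5.6 kcal/mol barrier. The blind guess of 11.0 kcal/mol for the barrier lies 5.4 kcal/mol over the calculated value. A sceptic also wants the balance of the whole step, and the computed figure is an energy of reaction of -53.3 kcal/mol between the separate, relaxed molecules of both sides. The path was followed from a single initial conformer.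

What does the transition state look like? The terms must be defined for that question: GFN2-xTB yielded both the charges and the Wiberg bond orders. Which way has charge shifted between the partners? The substrate has given up electron density at the saddle point, and the cyclohexyl nitrile oxide has taken up electron density at the transition state. What do the bond orders say of the two new bonds? The saddle point carries a C8-C7 bond order of 0.28 at the saddle point and a C9-O2 bond order of 0.19. It also has a C8-C9 bond order of 1.68, a C7-N6 bond order of 2.11 and an N6-O2 bond order of 1.34.

The last thing to check is distance, and a yardstick is needed for it. The product side has a C8-C7 separation of 1.51 Å at the product end and C9-O2 measuring 1.45 Å in the path's last minimum. The optimised saddle point shows C8-C7 of length 2.15 Å. The guess of 2.25 Å for C8-C7 is 0.10 Å longer than the calculated value. For the carbon-oxygen bond, the same structure shows C9-O2 measuring 2.28 Å at the saddle point. The guess of 2.40 Å for C9-O2 is 0.12 Å longer than the calculated value.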